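`C[C:3](=[CH2:6])[CH-:7][N+:4](c1ccccc1F)=[CH2:8]>>C[C:3]1=[CH:7][N:4](c2ccccc2F)[CH2:8][CH2:6]1`

`C[C:3](=[CH2:6])[CH-:7][N+:4](c1ccc(C#N)cc1)=[CH2:8]>>C[C:3]1=[CH:7][N:4](c2ccc(C#N)cc2)[CH2:8][CH2:6]1`

The pair shown is made of two reactions of a single class: from left to right as drawn, a 1,5-electrocyclisation of a C-vinyl azomethine ylide each time.

The single change between the two structures is the aryl group on N4: a 2-fluorophenyl ring in the 2-fluorophenyl member, a 4-cyanophenyl ring in the 4-cyanophenyl member. On the left-hand side of each reaction stands one open-chain molecule with separated formal charges: N4 carries the positive charge and is double-bonded to the methylene carbon C8, and its neighbour C7 carries the negative charge. C7 is joined to C3, and C3 is double-bonded to the methylene carbon C6. On the right-hand side stands one neutral molecule with a five-membered ring made up of N4, C7, C3, C6 and C8. In both members, the right-hand side has one bond that the left-hand side lacks: C8-C6 forms and closes the ring. N4-C8 drops to a single bond, C3-C6 drops to a single bond, and C7-C3 rises to a double bond. On both sides, the aryl group is attached directly to N4 through a ring carbon, which places it on an atom whose bonds change. Within the aryl ring, the fluorine stands on the carbon adjacent to that attachment point, and the cyano group stands on the ring carbon opposite it.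

Only the kind of energy changes; level and medium stay B3LYP-D3(BJ)/def2-SVP and the gas phase; lower means further towards the negative; at 1.0 kcal/mol or less apart, two reaction energies are too close to call; the four numbers rest on the structures optimised at B3LYP-D3(BJ)/def2-SVP, on which the harmonic frequencies are computed at the same level; for both members the reaction energy is taken between the reactant and the product, each at its lowest located minimum, right-hand side less left-hand side; the conditions behind a free energy are an ideal gas at 1 atm for each molecule, and 298.15 K. In electronic energy the reaction energy of the 2-fluorophenyl member is -45.7 kcal/mol and that of the 4-cyanophenyl member -49.7 kcal/mol: the 4-cyanophenyl member is lower in reaction energy by 4.0 kcal/mol. The reaction energies in free energy are -42.7 kcal/mol (the 2-fluorophenyl member) and -46.9 kcal/mol (the 4-cyanophenyl member); the two differ by 4.2 kcal/mol, with the 4-cyanophenyl member the lower. On paper, the 4-cyanophenyl member's reaction forwards and the 2-fluorophenyl member's backwards add up to an exchange, whose energy is the 4-cyanophenyl member's reaction energy less the 2-fluorophenyl member's. The shifts from electronic energy to free energy are +3.0 kcal/mol (the 2-fluorophenyl member) and +2.8 kcal/mol (the 4-cyanophenyl member); that takes the difference from -4.0 kcal/mol to -4.2 kcal/mol: a change of 0.2 kcal/mol. For 122 pairs from 78 reactions of the class, signs aside, the median is 2.7 kcal/mol for a reaction energy's shift and 0.3 kcal/mol for a difference's change, and 0.9 kcal/mol bounds the change in eight pairs out of ten; for the 107 pairs that can be ranked in electronic energy, the ranking in free energy is the same in 100, reversed in none and too close to call in 7; this pair was itself counted. If the pair is a new one of this class, the difference in free energy can be put equal to the one in electronic energy, a rule that is off by 0.9 kcal/mol or less eight times out of ten; the ranking is kept in 100 of 107 ranked pairs; one reaction energy alone shifts by 2.7 kcal/mol in the median, at least double the 0.3 kcal/mol of a difference; what is measured is the change of the kind of energy, not the error of the harmonic treatment. Held against that rule, this pair's difference changes by 0.2 kcal/mol, within the rule's 0.9 kcal/mol; the 4-cyanophenyl member stays the lower member, in electronic energy and in free energy.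

How often such an estimate holds was counted on some computed cases of the class; for further cases it may hold less often.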